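The step, each time, is the passage of two joined aromatic rings through one plane. You will follow that turn through each molecule below, one axis at a time, and you will read every drawing before you read any energy. A neural network potential named OrbMol v2 yielded both geometries and energies.

Start with `C[O:7][c:3]1ccc[cH:5][c:6]1-[c:2]1[c:1](N)nc2c(ccc(N(C)C)c2)[cH:4]1`, molecule A. Its axis, C6-C2, joins a benzene ring to a fused pair of six-membered rings that holds one ring nitrogen and, out on the far ring, a dimethylamino group. Of the four atoms beside the axis of molecule A, C5 bears a hydrogen, C3 bears a methoxy group, C4 bears a hydrogen and C1 bears an amino group. In the flat form of molecule A C3 lines up with C4, and C5 with C1.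

Turn now to `[c:9]1(-[c:15]2[cH:13]c(cc[c:12]2[O:11]C)C(Nc2ccc(cc2)C(F)(F)F)=O)[c:10](O)ccc[cH:16]1`, molecule B. Here C15-C9 joins two benzene rings, and the ring holding C15 also carries an amide, whose nitrogen leads to a further benzene ring with a trifluoromethyl group at its opposite end. Around C15-C9 of molecule B, C12 bears a methoxy group, C13 bears a hydrogen, C10 bears a hydroxy group and C16 bears a hydrogen. Going through the plane brings C12 of molecule B past C16 and C13 past C10.

Last comes `c1cc(ccc1O)-c1oc2c[c:24]([c:17](-[c:22]3[c:19](c4c(oc(-c5ccc(O)cc5)cc4=O)c[c:21]3[OH:23])O)[c:18]([OH:26])c2c(c1)=O)[OH:20]`, molecule C. Its axis, C22-C17, links two like halves, and each half is a fused pair of six-membered rings with a ring oxygen, a ketone and an outer phenol ring. Next to the axis of molecule C, C24 bears a hydroxy group, C18 bears a hydroxy group, C21 bears a hydroxy group and C19 bears a hydroxy group. In the flat form of molecule C C21 lines up with C18, and C19 with C24. The potential was trained to match ωB97M-V/def2-TZVPD.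

You now hold every drawing, and you can take the barriers in the order of the drawings. How do the barriers rank? The zero is the starting minimum, in gas-phase electronic energy.

The first turn passes through a saddle point 13.8 kcal/mol above the start for molecule A. Each barrier comes from one starting conformer only. The twist about C6-C2 of molecule A goes from about 70° in the starting form to 10° at the top of the barrier and to about 60° in the final form. Keep your eye on the methoxy oxygen as the rings come round. At the top of the barrier, where C3 of molecule A meets C4, O7···H4 is down to 1.99 Å. The end of molecule A lies at 0.4 kcal/mol against the start, which counts as level.

Now take the amide compound, with its pair of benzene rings at the axis. The calculation finds an 8.6 kcal/mol barrier for molecule B. The twist of one ring against the other of molecule B is about 55° in the starting form, 1° at the top of the barrier and about 55° in the final form. At the top of the barrier, where C12 of molecule B meets C16, O11···H16 is down to 1.95 Å. The end of molecule B lies at 0.4 kcal/mol against the start, which counts as level.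

Then go to the last drawing, with its two fused halves. Here you climb a 26.6 kcal/mol barrier for molecule C. The twist of one ring against the other of molecule C moves from about 50° through 4° at the top of the barrier to about 55°. C21-O23 of molecule C turns as well on the way. The group joined through C24-O20 of molecule C turns as well. On the edge where C21 of molecule C faces C18, the closest contact at the top of the barrier is H23···O26 at 1.49 Å. The end minus the start of molecule C comes to 0.0 kcal/mol, and the two count as level. One transition state was computed in each molecule, and more may exist.

Now set the barriers side by side. The barriers rise in the order molecule B, molecule A, molecule C. Keep the outer groups in view as you read that order. The molecules differ in more than the groups beside the axis.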